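Notes to self on one displacement step, written so I can come back and check a blind estimate item by item. The forecaster could see the drawn structures and which bonds change. It could not see a single calculated number: no energy, no length, nothing about the transition state beyond what the drawings allow.

The reaction as drawn: `c1cccc(c1)-c1c(nnc2n[nH][c:8]([O-:4])c21)-c1ccccc1.C[CH2:2][Br:1]>>c1(c(c2[c:8]([O:4][CH2:2]C)[nH]nc2nn1)-c1ccccc1)-c1ccccc1.[Br-:1]`.

What happens here is an SN2 attack on an alkyl halide by an aryloxide.

Reading the drawing: in the substrate, O4 is bonded to ring carbon C8 and carries the negative charge. In the bromoethane, C2 is the methylene carbon and is bonded to Br1. On the product side, O4-C2 forms, C2-Br1 breaks, and bromide stands alone as the second product.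

The forecaster pictured O4 attacking C2 from the back, with bromide leaving on the opposite side. The forecaster reasoned that the charge on O4 would spread through C8 into the fused rings. It reasoned that this would leave a stabilized oxygen and a rather weak nucleophile. The forecaster thought that the ring hydrogen on nitrogen might hold the bromoethane close, and that this would raise the barrier. The barrier should then be higher than for localized oxyanions. A stabilized anion should also give a somewhat product-like transition state for bromide departure. The carbon-bromine bond should be clearly stretched there, and the forming carbon-oxygen bond should stay long.

Now the computed side.

Behind both energies and geometries stands a neural network potential named OrbMol v2.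

For everything below, one note: the scale is gas-phase electronic energy, from the two partners' complex, unless noted.

How high is the step? The calculation arrives at a barrier of 20.7 kcal/mol; the blind forecast of 20.5 kcal/mol for the barrier lies 0.2 kcal/mol under the calculated value. The path was traced from one starting conformer.

Next, what the bonds look like at the saddle point. A note on terms for these numbers: charges and Wiberg bond orders were taken from GFN2-xTB. The saddle point carries an O4-C2 bond order of 0.33 in the transition structure, a C2-Br1 bond order of 0.47 and an O4-C8 bond order of 1.34.

Now the lengths, beginning with the bond to bromine. The reactant has C2-Br1 of length 1.97 Å at the path's start, and the computed saddle point has C2-Br1 measuring 2.54 Å in the transition structure. The forecast of 2.40 Å for C2-Br1 is 0.14 Å shorter than the calculated value.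

Then the new bond to oxygen. The product has an O4-C2 separation of 1.48 Å at the product end of the path, and the saddle point has an O4-C2 separation of 1.99 Å at the saddle. The guess of 2.00 Å for O4-C2 is 0.01 Å longer than the calculated value. The potential stands in for ωB97M-V in def2-TZVPD.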